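`CC(C)(C1CCCC1)[S@@H+:3][SiH2-:1]`

Start at the sulfur. As drawn, S3 has three neighbours: the hydrogen H3, the silicon Si1, and a carbon that carries no hydrogen of its own. That carbon holds two methyl groups and a saturated five-membered carbon ring, joined through one ring carbon. Si1 sits next to S3 and carries two hydrogens besides. The drawing puts a plus charge on S3 and a minus charge on Si1, side by side, with H3 on the sulfur.

Here is the step, with the reacting atoms numbered: `CC(C)(C1CCCC1)[S@@H+:3][SiH2-:1]>>CC(C)(C1CCCC1)[S:3][SiH3:1]`

As drawn, from left to right, this step is a shift of a hydrogen from sulfur to silicon in the Lewis adduct of a silylene with a single thiol molecule, the second half of the insertion into the S-H bond, computed in the gas phase.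

Reading across the arrow, Si1-H3 forms and S3-H3 breaks. S3 and Si1 are joined on both sides of the drawing, and the carbon skeleton is drawn the same on both sides. On the right, Si1 holds three hydrogens, S3 has two neighbours, and both formal charges are gone. For anyone planning with this structure, the whole drawn change is one hydrogen crossing from one atom to the atom next door.

Some ground rules for the numbers: unless something else is named, an energy here is an electronic energy at B3LYP-D3(BJ)/def2-SVP in the gas phase and a barrier is counted from the minimum at the reactant end of the path. Likewise, bond orders are Wiberg bond orders in the IAO basis and charges are IAO charges. The path has a single stage.

Look at the hydrogen H3 and its two neighbours, Si1 and S3: once 23% of the stretch of the path in which the bonds change lies behind, the electronic energy at B3LYP-D3(BJ)/def2-SVP in the gas phase has come to 13.5 kcal/mol above the minimum at the reactant end of the path; Si1-H3 measures 2.02 Å (bond order 0.15), S3-H3 measures 1.39 Å (0.82).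

Keep H3 in view as the path goes on toward its top. Where does the transition state lie? The transition state lies at 63% of the stretch of the path in which the bonds change.

The height of that top is the number a synthetic chemist reaches for. How high is it? The climb comes out as a 17.7 kcal/mol barrier in electronic energy above the minimum at the reactant end of the path at B3LYP-D3(BJ)/def2-SVP in the gas phase, and beside it stands a 21.0 kcal/mol barrier in electronic energy above the minimum at the reactant end of the path at ωB97M-V/def2-TZVP//B3LYP-D3(BJ)/def2-SVP in the gas phase.

How far have the two bonds to H3 come at that point? The two forming and breaking bonds have made 60% of their change in bond order at the transition state, on average: by that measure (under 40% early, over 60% late) it is central; where it lies on the way, in per cent of the stretch, is another measure.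

Turn again to Si1-H3 and S3-H3, now on the far side of the top: once 95% of the stretch of the path in which the bonds change lies behind, the electronic energy at B3LYP-D3(BJ)/def2-SVP in the gas phase has come to 11.7 kcal/mol above the minimum at the reactant end of the path; Si1-H3 measures 1.51 Å (bond order 0.86), S3-H3 measures 1.99 Å (0.12).

At 95% of that stretch the path is not yet at its end: the energy there lies 53.5 kcal/mol above the minimum at the product end of the path. For the whole step, the calculation gives a reaction energy of -41.8 kcal/mol in electronic energy between the minima at the two ends of the path at B3LYP-D3(BJ)/def2-SVP in the gas phase.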